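How far, and which way, is the barrier of this step corrected, and what margin do I keep on a further step?

Start with the drawing, `C=CC[N+:7](=[CH2:4])[O-:5].C1CC1[CH:9]=[CH2:1]>>C=CC[N:7]1[CH2:4][C@@H:9](C2CC2)[CH2:1][O:5]1`, and with the groups at its reacting atoms.

The step drawn here, read from left to right, is a 1,3-dipolar cycloaddition of a nitrone to an alkene.

The nitrone, `C=CC[N+:7](=[CH2:4])[O-:5]`, has N7 bonded to the methylene carbon C4, to the oxygen O5 and to an allyl group; N7 bears the formal positive charge and O5 the formal negative charge. The alkene, `[CH2:1]=[CH:9]C1CC1`, has a cyclopropyl group and one hydrogen on C9, and C1 is its methylene end. Two bonds form: C4-C9 joins the nitrone's methylene carbon to the carbon bearing the cyclopropyl group, and O5-C1 joins the oxygen to the methylene end. C4-N7 drops to a single bond, and C9-C1 drops to a single bond. New in the product, `C=CC[N:7]1[CH2:4][C@@H:9](C2CC2)[CH2:1][O:5]1`, is a five-membered ring holding nitrogen and oxygen side by side; N7 and O5 are now uncharged, and C9 is a stereocentre.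

One level throughout, B3LYP-D3(BJ)/def2-SVP, gas phase, geometries and harmonic frequencies included; in this class two molecules meet at the saddle point; each barrier is taken from the separated molecules. The zero-point energy is the vibrational energy left at absolute zero; the saddle point's share less the starting point's is added to the electronic barrier. This step's barrier goes from 9.4 kcal/mol in electronic energy to 10.9 kcal/mol with zero-point energy: by +1.5 kcal/mol. Over 319 counted steps of the class: a median correction of +1.6 kcal/mol, +1.2 kcal/mol to +1.9 kcal/mol for four in five; this step's correction lies inside that range. For a further step of the class: its electronic barrier plus 1.6 kcal/mol, margin 0.4 kcal/mol: enough in at least four of five counted steps. 9.4 kcal/mol plus 1.6 kcal/mol makes 11.0 kcal/mol; computed: 10.9 kcal/mol; the gap, 0.1 kcal/mol, lies inside the margin.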